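What actually changes in this molecule, atom by atom, when it splits in two?

Good question, and the drawing answers it if you read it slowly, starting with the groups on the reacting atoms: `CCOc1ccccc1-[c:4]1[n:5][n:6][n:1](C)[n:8]1>>CCOc1ccccc1[C:4]#[N+:8][N-:1]C.[N:5]#[N:6]`. The step drawn here, read from left to right, is a loss of dinitrogen from a 2-substituted tetrazole to a nitrile imine.

On the left, C4 carries a phenyl ring, and that ring has an ethoxy group on the carbon next to the point of attachment. N1 carries a methyl group. N5, N6 and N8 carry no substituent. The reactant `CCOc1ccccc1-[c:4]1[n:5][n:6][n:1](C)[n:8]1` is built on a five-membered ring of one carbon and four nitrogens. Walk round it from the carbon and you meet C4, N5, N6, N1 and N8, with N8 bonded back to C4.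

Now the bonds. Two bonds of the ring break, C4-N5 and N1-N6, and the ring opens into two separate molecules. Look for a new bond between atoms that were apart on the left and you find none: each bond on the right joins atoms that were neighbours in the ring or in a substituent.

One product is dinitrogen, `[N:5]#[N:6]`, made of N5 and N6, and N6-N5 is a triple bond there. The other is `CCOc1ccccc1[C:4]#[N+:8][N-:1]C`, an open chain in which the phenyl-bearing C4 is joined to N8 and N8 to the methyl-bearing N1. C4-N8 is drawn there as a triple bond. N8 carries a formal positive charge and N1 a formal negative charge, and the reactant as drawn has no formal charges.

Each reaction energy is taken between the separate, relaxed molecules of the two sides; one set of geometries, optimised at B3LYP-D3(BJ)/def2-SVP, serves both levels; the energies are electronic, in the gas phase. For this step the calculation gives a reaction energy of 21.9 kcal/mol at B3LYP/def2-SVP and of 24.6 kcal/mol at B3LYP-D3(BJ)/def2-SVP: a shift of +2.7 kcal/mol. Over 274 counted steps of this class, the same change of level shifts the reaction energy by +3.6 kcal/mol in the median, by +2.9 kcal/mol to +4.3 kcal/mol in eight of ten; among those counted, this step lies under that span. With a further step of this class in hand, add 3.6 kcal/mol to its reaction energy at B3LYP/def2-SVP to estimate the one at B3LYP-D3(BJ)/def2-SVP, usually to within 0.7 kcal/mol, that span's farthest reach from its median; it is the shift's spread that the margin measures: how near either level comes to the true value is another matter. For this step the rule yields 21.9 kcal/mol plus 3.6 kcal/mol, that is 25.5 kcal/mol; the calculation at B3LYP-D3(BJ)/def2-SVP has 24.6 kcal/mol, a gap of 0.9 kcal/mol, outside the margin.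

How often such an estimate holds was counted on some computed cases of the class; for further cases it may hold less often.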